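The question: in the step `CC(=O)c1ccc(-[c:7]2[n:6][n:9][n:1](C)[n:3]2)cc1>>CC(=O)c1ccc([C:7]#[N+:3][N-:1]C)cc1.[N:6]#[N:9]`, which bonds have to be broken and made, and what do the atoms of the ring become? As drawn, from left to right, this step is a loss of dinitrogen from a 2-substituted tetrazole to a nitrile imine.

C7-N6 and N1-N9 are the two bonds that break, and no bond joins a new pair of atoms. Drawn with localised bonds, the reactant has C7-N6 and N1-N9 as single bonds and C7-N3 and N9-N6 as double bonds. On the product side, C7-N3 and N9-N6 are both triple bonds.

The reactant `CC(=O)c1ccc(-[c:7]2[n:6][n:9][n:1](C)[n:3]2)cc1` is built on a five-membered ring of one carbon and four nitrogens. Going round that ring from C7, the atoms are N6, N9, N1 and N3. C7 carries a benzene ring, which has an acetyl group in the para position. N1 carries a methyl group, and it stands between N9 and N3. N3, N6 and N9 have no substituent, and the reactant has no formal charges.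

The ring is gone on the product side, and its atoms are shared between two molecules. The organic product `C[N-:1][N+:3]#[C:7]c1ccc(C(C)=O)cc1` is an open chain of C7, N3 and N1. In it, C7 has the same aryl group as its other partner, N3 bears a formal positive charge, and N1 bears a formal negative charge and the methyl group. The second product, `[N:6]#[N:9]`, is a neutral molecule made of N6 and N9 alone.

The comparison is of electronic energies in the gas phase; only the level of the energy changes: the geometries are those of B3LYP-D3(BJ)/def2-SVP; a reaction energy is the difference between the separate, relaxed molecules of the two sides. At B3LYP-D3(BJ)/def2-SVP this step's reaction energy is 28.0 kcal/mol; at B3LYP-D3(BJ)/def2-TZVP it is 20.7 kcal/mol: a shift of -7.3 kcal/mol. Within the class, over 274 counted steps, shifts run from -7.6 kcal/mol to -6.4 kcal/mol in eight cases of ten, with a median of -7.1 kcal/mol; among those counted, this step lies inside that span. For a further step of this class, its reaction energy at B3LYP-D3(BJ)/def2-SVP less 7.1 kcal/mol stands for the one at B3LYP-D3(BJ)/def2-TZVP, with a margin of 0.7 kcal/mol (how far the span above reaches from its median); what the margin covers is the shift's spread among the counted steps, not the error of either level. On this step: 28.0 kcal/mol less 7.1 kcal/mol gives 20.9 kcal/mol, where B3LYP-D3(BJ)/def2-TZVP gives 20.7 kcal/mol; 0.2 kcal/mol apart, inside the margin.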